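In the reaction as drawn, `C/[N+:7]([CH2-:9])=[CH:4]/[C:3](C)=O.C=CC[CH:5]=[CH2:6]>>C=CC[C@@H:5]1[C@@H:4]([C:3](C)=O)[N:7](C)[CH2:9][CH2:6]1`, N7 carries a methyl group, C4 carries an acetyl group through C3, and C9 is a methylene end. The partner `C=CC[CH:5]=[CH2:6]` has an allyl group on C5 and a methylene end at C6; in the second member, `C[CH:5]=[CH2:6]`, a methyl group stands on C5 in its place. C4-C5 forms and C9-C6 forms, and C5-C6 and C4-N7 each drop to a single bond. The product `C=CC[C@H:5]1[CH2:6][CH2:9][N:7](C)[C@@H:4]1[C:3](C)=O` holds a five-membered ring. The one change sits on C5, itself an end of a forming bond, and the dipole `[CH2-]/[N+](C)=C\C(C)=O` is the same in both members.

From these structures the forecaster reasoned that both groups attach to C5 through a saturated carbon. It expected the same local demand at the point of contact, since the extra vinyl of the allyl group could rotate out of the way. The forecaster thought that allyl would be a marginally weaker donor than methyl and would slightly ease attack by the nucleophilic ylide. The forecaster argued that dispersion with the larger allyl partner and a less favourable chain arrangement would largely cancel. The forecaster concluded that the two barriers would be nearly identical, with a slight lean toward the allyl member.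

Energies are given in electronic energy at ωB97M-V/def2-TZVP//B3LYP-D3(BJ)/def2-SVP in the gas phase and a barrier is counted from the separated molecules, unless something else is named. The blind forecast that the two barriers would come out about the same does not hold: the barrier in electronic energy above the separated molecules at ωB97M-V/def2-TZVP//B3LYP-D3(BJ)/def2-SVP in the gas phase for the methyl member, 6.7 kcal/mol, is higher than that for the allyl member, 5.3 kcal/mol. On the size of the gap, the blind forecast of 0.5 kcal/mol for the gap between the two barriers in electronic energy above the separated molecules at ωB97M-V/def2-TZVP//B3LYP-D3(BJ)/def2-SVP in the gas phase came out 0.9 kcal/mol too small. In the calculation, the barrier in electronic energy above the separated molecules at ωB97M-V/def2-TZVP//B3LYP-D3(BJ)/def2-SVP in the gas phase of the allyl member lies 1.4 kcal/mol below that of the methyl member.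

The transition states come next. The bond orders are of Wiberg's kind, in the IAO basis, at B3LYP-D3(BJ)/def2-SVP. The varied group stands on C5. The bonds to ask about are C4-C5, which ends on that atom, and then its partner C9-C6. In the optimised structures, C9-C6 at the transition state of the allyl member, 2.19 Å, is shorter than C4-C5, 2.55 Å, while C9-C6 at the transition state of the methyl member, 2.20 Å, is shorter than C4-C5, 2.53 Å. The two members are about the same in the C4-C5 distance, the C9-C6 distance, the mean share of their change in bond order that the two forming bonds have made and the synchronicity, all at the transition state. The transition state is early in both members.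

The step ends at the five-membered ring of each product. For these two end points, the reaction energy in electronic energy between the separate, relaxed molecules of the two sides at ωB97M-V/def2-TZVP//B3LYP-D3(BJ)/def2-SVP in the gas phase for the methyl member, -57.3 kcal/mol, is higher than that for the allyl member, -58.4 kcal/mol. Alongside these energies, the barrier in electronic energy above the separated molecules at B3LYP-D3(BJ)/def2-SVP in the gas phase for the allyl member, 0.8 kcal/mol, is lower than that for the methyl member, 2.7 kcal/mol.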